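The forecaster judged this step from the drawn structures, the bonds that change, the level and the medium; it thought its way forward with no number of the calculation in sight. The reaction on the page is `CC(C)/[CH:2]=[S+:3]/[O-:5].C/[CH:6]=[CH:8]/C(F)(F)F>>CC(C)[C@@H:2]1[S:3][O:5][C@H:8](C(F)(F)F)[C@H:6]1C`. As drawn, from left to right, this step is a 1,3-dipolar cycloaddition of a sulfine (a thiocarbonyl oxide) to an alkene. Partner A is `CC(C)/[CH:2]=[S+:3]/[O-:5]`, which bears C2, S3 and O5, and partner B is `C/[CH:6]=[CH:8]/C(F)(F)F`, which bears C6 and C8.

Reading the drawing is simple enough. C2 carries the isopropyl group, C6 the methyl group and C8 the trifluoromethyl group. Two bonds form, C2-C6 and O5-C8. C6-C8 drops to a single bond, and C2-S3 drops to a single bond. The product is a five-membered ring that runs C2, S3, O5, C8, C6.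

The forecaster reasoned that C2 would be the softer, more carbon-like end of the dipole, so C2-C6 should be the shorter forming distance at the transition state. It expected O5-C8 to be the longer one, since the oxygen end should be the harder end. The forecaster reasoned that the sulfine would be a reactive dipole and that the alkene would be only moderately activated. It expected the isopropyl and trifluoromethyl groups to add some cost on approach, and it weighed that cost in its figure for the barrier from the complex. The forecaster reasoned that both forming bonds would be substantially developed and that the step would release energy, so the transition state should sit in the central region.

Now to the calculation, and to the shape of the path. The path runs in one stage, through a saddle point with a single imaginary frequency of 412i cm-1.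

Take the carbon-carbon contact. The optimised structure has C2-C6 measuring 2.21 Å at the transition state. The forecast of 2.25 Å for C2-C6 came out 0.04 Å too long, which counts as a hit. At the oxygen end, the same structure has O5-C8 measuring 2.13 Å. The forecast of 2.40 Å for O5-C8 came out 0.27 Å too long. The guess that C2-C6 would be the shorter forming distance does not hold: O5-C8 is the shorter one. For scale, the finished ring has C2-C6 measuring 1.54 Å at the product end of the path and O5-C8 measuring 1.42 Å.

How far have the bonds come at the saddle point? By bond order is meant the Wiberg bond order in the IAO basis, by charge the IAO charge, at B3LYP-D3(BJ)/def2-SVP. The new bonds show a bond order of 0.39 for C2-C6 at the transition state and a bond order of 0.32 for O5-C8. The old framework of the two partners shows a bond order of 1.32 for C2-S3, a bond order of 1.48 for C6-C8 and a bond order of 1.15 for S3-O5. The pair of new bonds has a synchronicity of 0.91 at the transition state. In the motion across the saddle point, of the stretching of the two forming bonds in the imaginary mode, C2-C6 makes up 58%. Counted against the whole change, C2-C6 stands at 39% of its change in bond order at the transition state, and O5-C8 stands at 33% of its change in bond order. On average the two forming bonds stand at 36% of their change in bond order. The blind forecast that the transition state would be central does not hold: the transition state is early.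

Next, what passes between the two molecules at that point. Partner B has given up 0.03 e of charge at the transition state, and partner A has taken up 0.03 e of charge at the transition state. The frontier orbitals come next: the calculation places the HOMO of partner A at -6.7 eV at B3LYP-D3(BJ)/def2-SVP and the LUMO of partner A at -1.9 eV at B3LYP-D3(BJ)/def2-SVP. Beside them stand the HOMO of partner B at -7.8 eV at B3LYP-D3(BJ)/def2-SVP and the LUMO of partner B at -0.5 eV at B3LYP-D3(BJ)/def2-SVP. The gap from the HOMO of partner A to the LUMO of partner B at B3LYP-D3(BJ)/def2-SVP, 6.1 eV, and the gap from the HOMO of partner B to the LUMO of partner A at B3LYP-D3(BJ)/def2-SVP, 5.9 eV, are about the same.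

That leaves the energy, which is what decides whether a chemist would bother with this step. What follows is electronic energy with zero-point energy at B3LYP-D3(BJ)/def2-TZVP on geometries from B3LYP-D3(BJ)/def2-SVP in the gas phase wherever nothing else is named, with each barrier counted from the complex of the two partners. Bending the two molecules into shape is one part of the bill: the electronic distortion energy of partner A at B3LYP-D3(BJ)/def2-SVP in the gas phase, 15.2 kcal/mol, is larger than that of partner B, 11.1 kcal/mol. On the other side of the ledger stands an electronic interaction energy of -15.7 kcal/mol between the two distorted partners at the transition state at B3LYP-D3(BJ)/def2-SVP in the gas phase. Over the whole step, the calculation gives a reaction energy of -13.7 kcal/mol in electronic energy with zero-point energy between the minima at the two ends of the path at B3LYP-D3(BJ)/def2-TZVP//B3LYP-D3(BJ)/def2-SVP in the gas phase. Counted from the separated molecules, the climb comes out as a 10.5 kcal/mol barrier in electronic energy above the separated molecules at B3LYP-D3(BJ)/def2-SVP in the gas phase. Counted from the complex, the calculation arrives at a 26.9 kcal/mol barrier in electronic energy with zero-point energy above the complex of the two partners at B3LYP-D3(BJ)/def2-TZVP//B3LYP-D3(BJ)/def2-SVP in the gas phase. The blind forecast of 16.0 kcal/mol for the barrier in electronic energy with zero-point energy above the complex of the two partners at B3LYP-D3(BJ)/def2-TZVP//B3LYP-D3(BJ)/def2-SVP in the gas phase came out 10.9 kcal/mol too low.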